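Question: in the step `O=[N+]([O-])c1cc[c:2](-[c:3]2[n:4][o:9][c:8](=O)[o:6]2)s1>>O=[C:8]=[O:9].O=[N+]([O-])c1cc[c:2]([N:4]=[C:3]=[O:6])s1`, what is each molecule, which bonds change between which labelled atoms, and what barrier does the calculation give for it?

C3 carries a thiophene ring, joined through the ring carbon C2, which has the ring sulfur as a neighbour; the nitro group stands on the other carbon next to that sulfur. The neighbours of C3 inside its own ring are N4 and O6. N4 is bonded to O9, and C8 lies between O9 and O6 and carries a carbonyl oxygen outside the ring. The reactant thus holds a five-membered ring of C3, N4, O9, C8 and O6, and none of these ring atoms bears hydrogen. The step drawn here, read from left to right, is a loss of carbon dioxide from a dioxazolone to an isocyanate (the Lossen type).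

Three bonds break and one forms. N4-O9 breaks and C8-O6 breaks; these two breaks open the ring at two places and release C8 and O9 with the carbonyl oxygen. C2-C3 breaks and C2-N4 forms, so the thiophene carbon C2 exchanges C3 for N4 as its partner outside the thiophene ring. O9-C8 rises to a double bond, and C3-O6 rises to a double bond. The thiophene ring, its sulfur and the nitro group stand unchanged on both sides of the arrow. In the carbon dioxide, C8 has double bonds to O9 and to the former carbonyl oxygen. In the isocyanate, N4 bears the thiophene ring and a double bond to C3, and C3 bears N4 and O6 alone.

Electronic energies in the gas phase, barriers from the reactant at its lowest located minimum; both levels on geometries from B3LYP-D3(BJ)/def2-SVP. Between B3LYP/def2-SVP and B3LYP-D3(BJ)/def2-SVP this step's barrier moves by -0.3 kcal/mol: from 41.8 kcal/mol to 41.5 kcal/mol. The 132 steps of its class computed alike show -0.3 kcal/mol in the median for that change, eight of ten between -0.5 kcal/mol and -0.1 kcal/mol: this step lies inside that span. For a next step of this class computed alike: add the class's median to the barrier at B3LYP/def2-SVP and allow for 0.2 kcal/mol: so near the sum came to the barrier at B3LYP-D3(BJ)/def2-SVP in eight of ten or more of these steps. For this step the sum is 41.5 kcal/mol and the barrier at B3LYP-D3(BJ)/def2-SVP 41.5 kcal/mol: 0.0 kcal/mol apart, within the allowance.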